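Which bonds have to be made and broken in `C[SiH:9](C)[C:4](c1cc(F)cc(F)c1)=[O:8]>>C[SiH:9](C)[O:8][C:4]c1cc(F)cc(F)c1`? Look at silicon: Si9-O8 forms and Si9-C4 breaks. As drawn, from left to right, this step is a 1,2-shift of silicon from carbon to oxygen in an acylsilane.

What do you have on the left? C4 is a carbonyl carbon, double-bonded to O8, and it holds Si9 on one side and an aromatic ring on the other. That ring carries two fluorine atoms, each meta to C4. Si9 bears two methyl groups and one hydrogen, with C4 as its fourth neighbour. O8 is terminal here, bound to C4 alone. How many formal charges do you have to track? None: every atom on both sides is drawn neutral.

Now, what do you find on the right? Si9 sits on O8, and O8 bridges Si9 and C4. C4-O8 drops to a single bond. And what has become of C4, once you have taken Si9 away from it? You can count its bonds straight from the drawing: C4 ends up with two, one to O8 and one to the ring, and you are looking at a carbene carbon.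

Everything here is at B3LYP-D3(BJ)/def2-SVP in the gas phase, the geometries and harmonic frequencies too; the two reaction energies told here are taken between the reactant and the product, each at its lowest located minimum, as the product side's energy less the reactant side's; in this class one molecule becomes another. A correction of -0.7 kcal/mol leads from this step's reaction energy of 30.6 kcal/mol in electronic energy to 29.9 kcal/mol with zero-point energy. Every vibration keeps some energy even at absolute zero, its zero-point energy; as many molecules leave as entered, and what changes is how stiff the vibrations are. For the 14,077 computed steps of whatever class in which one molecule becomes another, the largest with 26 non-hydrogen atoms, the median correction is 0.0 kcal/mol, four in five from -0.9 kcal/mol to +1.8 kcal/mol; for a step whose class is not counted, that gives: the electronic reaction energy as it stands, margin 1.8 kcal/mol. Among 105 counted steps of this class the median correction is -0.7 kcal/mol; -0.9 kcal/mol to -0.3 kcal/mol holds four in five; this step lies inside that range. The reaction energy with zero-point energy of a further step of this class is estimated by its electronic reaction energy less 0.7 kcal/mol, the margin being 0.4 kcal/mol, that range's farthest reach from its median; a margin here is on the correction alone, not on the reaction energy's own accuracy. Worked on this step, the rule by the count of molecules keeps 30.6 kcal/mol; computed: 29.9 kcal/mol; 0.7 kcal/mol apart, inside the count's margin of 1.8 kcal/mol. With the class's median, 30.6 kcal/mol less 0.7 kcal/mol, the estimate for this step, 29.9 kcal/mol, meets the computed value to the tenth; here the class's rule comes nearer.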